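On seeing `CC(=O)CNC(C)=O` beside `CC(=O)OC1(C)CN1`, the forecaster thought that nothing about this rearrangement would be easy. The labelled reaction is `C[C:2](N[CH2:9][C:1](C)=O)=[O:8]>>C[C:2]1([O:8][C:1](C)=O)N[CH2:9]1`. In the reactant the methylene carbon C9 is bonded to the ketone carbon C1 and to the nitrogen, and the nitrogen is bonded to the amide carbon C2, which carries a double bond to O8. In the product C9-C1 is lost, C9-C2 is a new bond that closes a ring of three atoms with the nitrogen, and C1-O8 is a new bond that turns the acetyl group into an ester on C2. The reacting atoms C9, C1, O8 and C2 form a ring of four atoms at the saddle point.

The forecaster reasoned that the amide would have to give up the conjugation of its carbonyl group with the nitrogen lone pair. It reasoned that the ketone carbon would have to accept the oxygen while it expels a carbon. The forecaster pictured C9 bridging between C1 and C2 while O8 reaches for C1. In the forecaster's view the new ester should stabilise the migrating acetyl group only once the carbon-oxygen bond is close to complete, so that the saddle point would feel hardly any of this help. The forecaster expected the small ring of the product and the conjugated amide of the reactant to make the reaction uphill. From this the forecaster inferred that the transition state would be late, with both new bonds advanced. It reasoned that the carbon-carbon bond should be the longer of the two new bonds, since such bonds were thought to form later and to be longer at full length. For the barrier the forecaster expected a value of the kind that belongs to rearrangements breaking an unactivated carbon-carbon bond in a small cyclic arrangement.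

Now the calculation, geometry before energy. The saddle point shows 2.14 Å for C9-C2 and 1.60 Å for C1-O8 and 2.53 Å for C9-C1 at the transition state. For what follows, the charges are IAO charges and the bond orders are of Wiberg's kind, in the IAO basis, at B3LYP-D3(BJ)/def2-SVP on the data set's geometries. The two new bonds appear as C9-C2 with a bond order of 0.28 at the transition state and C1-O8 with a bond order of 0.67. The breaking bond appears as C9-C1 with a bond order of 0.28, and the former carbonyl bond as C2-O8 with a bond order of 1.31. On how far each new bond has come: C9-C2 has made 39% of its change in bond order, and C1-O8 has made 63% of its change in bond order. For the breaking bond, C9-C1 has made 70% of its change in bond order. Across these bonds, the three forming and breaking bonds have made 57% of their change in bond order on average. The calculation also gives a synchronicity of 0.84 at the transition state. The charges in the ring of four are -0.42 e on C9 at the transition state, 0.46 e on C1 and -0.34 e on O8, and the amide carbon carries 0.43 e on C2.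

The question of height comes next, and it needs a convention: the level is B3LYP-D3/TZVP in the gas phase and the energies are given in electronic energy, unless something else is named; a barrier is counted from the reactant as the data set optimised it on its own. The RGD1 data set reports no path followed from this saddle point at a DFT level; it assigned the saddle point to this reaction with a trained classifier; the energies, at B3LYP-D3/TZVP, are the set's own, and the bond orders and charges are ours, at B3LYP-D3(BJ)/def2-SVP on the set's geometries. The calculation gives a 102.9 kcal/mol barrier in electronic energy at B3LYP-D3/TZVP in the gas phase (above the reactant as the data set optimised it on its own). Between the two sides it gives a 32.4 kcal/mol reaction energy in electronic energy at B3LYP-D3/TZVP in the gas phase (between the molecules of the two sides, each as the data set optimised it on its own). For the way back it gives a 70.5 kcal/mol reverse barrier in electronic energy at B3LYP-D3/TZVP in the gas phase (above the product as the data set optimised it on its own).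

The verdicts can then be set out item by item. On the carbon-carbon bond that closes the ring: the blind forecast of 2.05 Å for C9-C2 at the transition state came out 0.09 Å too short, which counts as a hit. On the carbon-oxygen bond of the ester: the forecast of 1.85 Å for C1-O8 came out 0.25 Å too long. On the position of the saddle point: the blind forecast that the transition state would be late does not hold: this is a central transition state. On the barrier: the blind forecast of 62.0 kcal/mol for the barrier in electronic energy at B3LYP-D3/TZVP in the gas phase (above the reactant as the data set optimised it on its own) came out 40.9 kcal/mol too low.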